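In the drawing, `O=[c:8]1[o:6][n:2][c:9]([CH2:3]c2ccc(C(F)F)cc2)[o:7]1>>O=[C:8]=[O:6].FC(F)c1ccc([CH2:3][N:2]=[C:9]=[O:7])cc1`, ring carbon C9 carries the methylene carbon C3, and C3 is tied to a benzene ring with a difluoromethyl group in the para position.

The step drawn here, read from left to right, is a loss of carbon dioxide from a dioxazolone to an isocyanate (the Lossen type).

The starting material, `O=[c:8]1[o:6][n:2][c:9]([CH2:3]c2ccc(C(F)F)cc2)[o:7]1`, is built on a five-membered ring of two carbons, two oxygens and one nitrogen. Going round it, C8 is bonded to O6, O6 to N2, N2 to C9, C9 to O7, and O7 back to C8. C8 also carries a carbonyl oxygen outside the ring, and that oxygen has no label. N2, O6 and O7 have no partners beyond their two ring neighbours, and C3 is the one carbon substituent on the ring.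

The product side has two separate molecules. One is carbon dioxide, `O=[C:8]=[O:6]`, made of C8, O6 and the unlabelled carbonyl oxygen. The other is the isocyanate, `[O:7]=[C:9]=[N:2][CH2:3]c1ccc(C(F)F)cc1`, in which the atoms C3, N2, C9 and O7 form an open chain running out from the benzene ring.

One new bond appears between atoms that were not joined: C3-N2 forms. Three bonds break: C3-C9, N2-O6 and C8-O7. C3 passes from C9 to N2, which gives up O6 in the same step. C9-O7 rises to a double bond, and O6-C8 rises to a double bond. The five-membered ring is gone on the product side.

One set of geometries, optimised at B3LYP-D3(BJ)/def2-SVP, serves both levels; each reaction energy is taken between the separate, relaxed molecules of the two sides; the comparison is of electronic energies in the gas phase.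

The reaction energy of this step is -38.6 kcal/mol at B3LYP-D3(BJ)/def2-SVP, -42.6 kcal/mol at B3LYP-D3(BJ)/def2-TZVP; that is a shift of -4.0 kcal/mol.

Over 256 counted steps of this class, shifts run from -4.5 kcal/mol to -3.5 kcal/mol in eight cases of ten, with a median of -3.9 kcal/mol; this step, one of those counted, lies inside that span.

On a further step of the class, take 3.9 kcal/mol off the value at B3LYP-D3(BJ)/def2-SVP, and the result estimates that step's reaction energy at B3LYP-D3(BJ)/def2-TZVP, give or take 0.6 kcal/mol, that span's farthest reach from its median; the margin tells how well the one level can stand in for the other in this class, not how accurate either is.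

Worked on this step, -38.6 kcal/mol less 3.9 kcal/mol makes -42.5 kcal/mol, against -42.6 kcal/mol at B3LYP-D3(BJ)/def2-TZVP; the difference, 0.1 kcal/mol, is inside the margin.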